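`C[C:1]#[N+:6][CH-:9][C:3](Oc1ccccc1)=[CH2:4]>>C[C:1]1=[N:6][CH:9]=[C:3](Oc2ccccc2)[CH2:4]1`

`C[Si](C)(C)[C:3](=[CH2:4])[CH-:9][N+:6]#[C:1]C>>C[Si](C)(C)[C:3]1=[CH:9][N:6]=[C:1](C)[CH2:4]1`

The two reactions shown share their class: either one, taken from left to right as drawn, is a 1,5-electrocyclisation of a C-vinyl nitrile ylide.

One group is swapped between the two structures: the phenoxy member carries a phenoxy group on C3, bound through its oxygen, and the trimethylsilyl member carries a trimethylsilyl group on C3, bound through its silicon. On the left-hand side of each reaction stands an open chain. C1, with its methyl group, is triple-bonded to N6, which bears a positive charge; N6 is bonded to C9, which bears a negative charge; C9 is bonded to C3; and C3 is double-bonded to the methylene end, C4. On the right-hand side stands a neutral five-membered ring of C1, N6, C9, C3 and C4. The bond changes are the same in both reactions. The new bond is C1-C4, and it closes the ring. C3-C4 drops to a single bond, C9-C3 rises to a double bond, and C1-N6 is drawn double where the left-hand side has it triple. No bond is gone outright. On the left-hand side the varied group sits directly on C3, an atom whose bonds change. On the right-hand side it sits on that same atom, now a ring carbon double-bonded to C9 and singly bonded to C4.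

Two reaction energies within 1.0 kcal/mol of each other are too close to call; otherwise the more negative one is named as the lower; the structures of reactants and products were optimised once, at B3LYP-D3(BJ)/def2-SVP, and both levels use them; the four reaction energies are electronic energies, computed for the gas phase; right-hand side less left-hand side, taken between the reactant and the product, each at its lowest located minimum: that is either member's reaction energy.

Taken at B3LYP/def2-SVP, the reaction energy is -38.0 kcal/mol in the phenoxy member's case and -43.3 kcal/mol in the trimethylsilyl member's; the difference comes to 5.3 kcal/mol, and the lower value belongs to the trimethylsilyl member.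

For the reaction energy at B3LYP-D3(BJ)/def2-SVP the calculation returns -38.9 kcal/mol for the phenoxy member and -42.3 kcal/mol for the trimethylsilyl member, so that the trimethylsilyl member lies 3.4 kcal/mol lower.

The difference, the trimethylsilyl member's reaction energy less the phenoxy member's, is what a formal exchange would cost or give: the trimethylsilyl member's reaction forwards together with the phenoxy member's backwards.

Putting B3LYP-D3(BJ)/def2-SVP in place of B3LYP/def2-SVP shifts the phenoxy member's reaction energy by -0.9 kcal/mol and the trimethylsilyl member's by +1.0 kcal/mol; the difference between the two changes by 1.9 kcal/mol, from -5.3 kcal/mol to -3.4 kcal/mol.

From 108 reactions of this class 121 pairs were formed and counted: this change of level shifts a reaction energy by 0.9 kcal/mol and the difference within a pair by 0.5 kcal/mol, median sizes; in eight pairs out of ten the difference changes by at most 0.9 kcal/mol; ranking is possible at B3LYP/def2-SVP for 87 pairs: at B3LYP-D3(BJ)/def2-SVP the ranking comes out the same in 78, opposite in none, too close to call in 9; this pair is one of the pairs counted for the class.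

Looking ahead to the next pair of this class, the difference at B3LYP-D3(BJ)/def2-SVP can be put equal to the one at B3LYP/def2-SVP, a rule that is off by 0.9 kcal/mol or less eight times out of ten; the lower member stays the lower in 78 of 87 pairs that can be ranked; single reaction energies are shifted more, but less than twice as much: 0.9 kcal/mol against 0.5 kcal/mol in the median; whether either level is right in itself, these counts do not say.

This pair: a change of 1.9 kcal/mol in the difference, outside the 0.9 kcal/mol that covers eight pairs in ten; and the trimethylsilyl member keeps the lower reaction energy from B3LYP/def2-SVP to B3LYP-D3(BJ)/def2-SVP.

How often such an estimate holds was counted on some computed cases of the class; for further cases it may hold less often.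

The reaction energies are better taken from ωB97M-V/def2-TZVP, which on the same geometries gives -47.1 kcal/mol for the phenoxy member and -52.1 kcal/mol for the trimethylsilyl member.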